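The forecaster could see the drawn structures and the bonds that change, and it could see no number of the calculation. The reaction as drawn is `c1(c(c(-c2ccc(cc2)C(F)(F)F)[nH]c2c1ccc[n:5]2)C)=O.[CH3:4][Br:6]>>c1ccc2c([n+:5]1[CH3:4])[nH]c(c(c2=O)C)-c1ccc(C(F)(F)F)cc1.[Br-:6]`. On the left stand the substrate, a fused bicyclic ring system with a carbonyl group and a trifluoromethylphenyl group, and the bromomethane. On the right the methyl carbon C4 is bonded to the ring nitrogen N5, which bears a formal positive charge, and bromine appears as the bromide anion. Two bonds change: N5-C4 forms and C4-Br6 breaks. What happens here is a substitution of halide by a pyridine-type ring nitrogen.

The forecaster reasoned that two neutral partners would have to pay for separating charge into a cation and an anion. It expected the carbon-bromine bond to stretch well beyond its normal length. It also expected the new nitrogen-carbon bond to be fairly short, so that the attraction of the developing ion pair would pay for that cost. The forecaster argued that N5 should be a better nucleophile than plain pyridine, which is probably mistaken, as the neighbouring ring fusion and the electron-withdrawing carbonyl group should make N5 a poorer one. It reasoned that donation from the amino-like ring nitrogen should raise the electron density at N5. It thought that the developing positive charge could spread over both ring nitrogens and, mistakenly, into the carbonyl group, which is an acceptor meta to N5 and cannot share that charge by resonance. The forecaster expected these effects to bring the barrier down from that of plain pyridine. It also thought that the large conjugated framework would help by its polarisability, and it judged that the remote trifluoromethylphenyl group would withdraw only slightly. The forecaster concluded with one value for the free energy barrier and one value for each changing bond at the saddle point.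

Both geometries and energies rest on a neural network potential named OrbMol v2. For all that comes next, the measure is gas-phase free energy (1 atm, 298 K, low modes after Grimme), from the complex of the two partners, unless said otherwise. The height of the step is the opening question, and the calculation arrives at a barrier of 39.1 kcal/mol. The blind forecast of 23.0 kcal/mol for the barrier ended up 16.1 kcal/mol too low. The path started from one initial conformer.

Next comes the saddle point itself. Bond orders (Wiberg) and charges are those of GFN2-xTB. Between the partners, the substrate has given up charge at the saddle point, and the bromomethane has taken up charge at the transition state. The two changing bonds show an N5-C4 bond order of 0.40 in the transition structure and a C4-Br6 bond order of 0.54.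

On the breaking bond, the reactant has C4-Br6 at 1.94 Å at the path's start, and the saddle point shows a C4-Br6 length of 2.49 Å at the transition state. The forecast of 2.48 Å for C4-Br6 ended up 0.01 Å too short. On the forming bond, the product has N5-C4 at 1.47 Å in the path's last minimum, and the saddle point shows an N5-C4 distance of 1.91 Å in the transition structure. The guess of 2.03 Å for N5-C4 was 0.12 Å too long. The potential approximates ωB97M-V/def2-TZVPD.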